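What is the barrier of the step `c1oc(-c2ncc(cn2)[CH:5]=[O:1])cc1.O1CC[C:11]([N:4]2CCC[C@H]2[C:7]([OH:10])=O)=[CH:3]C1>>C1OCC/[C:11](=[N+:4]2\CCC[C@H]2[C:7](=O)[O-:10])[C@H:3]1[C@@H:5]([OH:1])c1cnc(-c2ccco2)nc1`, and what does that word mean for this step?

Two bonds have to form, C5-C3 and O1-H10, and one has to break, H10-O10. C3 is the ring carbon of the double bond in the pyranone proline enamine, and C5 is the aldehyde carbon of the substrate. The hydrogen H10 belongs to O10 in the reactant and to O1 in the product. C11-C3 becomes single, N4-C11 rises to a double bond, and O1-C5 falls to a single bond. In the product N4 carries a formal positive charge and O10 a formal negative charge. In kind, the step is an addition of a proline enamine to an aldehyde.

Three questions are open. How high is the saddle point? What happens to that height when the kind of energy changes? From which zero is it counted?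

In what follows, the measure is gas-phase electronic energy, from the isolated molecules, save where noted. Behind both energies and geometries stands a neural network potential, OrbMol v2.

In bare electronic energy the calculation finds a 6.7 kcal/mol barrier in electronic energy above the separated molecules. The next kind of energy available here is free energy, with its low modes treated after Grimme. In that treatment the entropy of each vibration lies between that of a harmonic oscillator and that of a free rotor, the softer the vibration the closer to the rotor, while zero-point energy and enthalpy stay harmonic. This kind of energy gives a 21.9 kcal/mol barrier in free energy (low modes after Grimme, 1 atm and 298 K) above the separated molecules. On the scale of free energy, the barrier from the isolated molecules lies 15.2 kcal/mol higher than in electronic energy. The path started from a single initial conformer.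

From where is the barrier counted? Two partners leave two zeros open. The other count returns an 18.8 kcal/mol barrier in electronic energy above the complex of both partners. In free energy it returns a 19.1 kcal/mol barrier in free energy above the complex of both partners. Counting from the two partners' complex instead of the separate molecules puts 12.1 kcal/mol on the electronic barrier.

This step has a 5.4 kcal/mol reaction energy in electronic energy from the first minimum to the last (counted from the reactants' complex, not from the isolated molecules). The potential stands in for ωB97M-V/def2-TZVPD. A fit to DFT on like steps lowered the energy of the saddle point by three tenths of a kcal/mol. The electronic energies contain no zero-point energy, and a hydrogen moves in this step.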